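`C[C:4]#[N+:8][CH-:1]/[C:2](C)=[N:9]/c1ccncc1`

C4-N9 is the one bond to be made in `C[C:4]#[N+:8][CH-:1]/[C:2](C)=[N:9]/c1ccncc1>>C[c:4]1[n:8][cH:1][c:2](C)[n:9]1-c1ccncc1`, and the other drawn changes are changes of bond order.

As drawn, from left to right, this step is a ring closure of a C-imidoyl nitrile ylide to an imidazole.

What stands at the reacting atoms of the reactant? They form an open chain in the order C4, N8, C1, C2, N9. C4 carries a methyl group and is triply bonded to N8, which bears the formal positive charge. C1 carries one hydrogen and the formal negative charge. C2 carries another methyl group and is doubly bonded to N9. N9 carries a pyridine ring, attached through the ring carbon opposite the pyridine nitrogen.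

What becomes of this chain in the product? Its two ends close a five-membered ring, neutral as drawn, with both formal charges gone.

How do the remaining bonds change? In the Kekulé form of the product, C2-N9 drops to a single bond and C1-C2 rises to a double bond. C4-N8, a triple bond in the reactant, is a double bond in that form.

Barriers are heights above the reactant at its lowest located minimum; every structure stays as optimised in the gas phase; a solvent model changes the energy alone; the barriers told here are electronic energies, all at B3LYP-D3(BJ)/def2-SVP. For this step the calculation gives a barrier of 1.2 kcal/mol in the gas phase and of 1.8 kcal/mol in a conductor-like polarizable continuum model of toluene, and the shift is +0.6 kcal/mol. With 64 steps of this class counted, the shifts centre on a median of +0.5 kcal/mol, with eight of ten inside +0.2 kcal/mol to +0.8 kcal/mol; this step, itself counted, lies within that span. Turning to a further step of this class, to get the barrier in the conductor-like model of toluene, add 0.5 kcal/mol to the one in the gas phase, plus or minus 0.3 kcal/mol, the farthest that the span runs from its median; the margin tells how well the one medium's barrier can stand in for the other's, nothing on the continuum model's accuracy; the margin of this class is larger than half of its median shift (0.3 kcal/mol against 0.5 kcal/mol): in eight of ten counted steps the barrier shifts the same way, by +0.2 kcal/mol at one end and +0.8 kcal/mol at the other. This step's barrier by the rule is 1.2 kcal/mol plus 0.5 kcal/mol, which is 1.7 kcal/mol; in the conductor-like model of toluene the calculation finds 1.8 kcal/mol, a distance of 0.1 kcal/mol, inside the margin; with nothing added the gap would be 0.6 kcal/mol.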